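The bonds to be made in `Br[C:6]#[N+:5][O-:4].C[C:7](c1ccc(Cl)cc1)=[CH2:1]>>C[C@:7]1(c2ccc(Cl)cc2)[O:4][N:5]=[C:6](Br)[CH2:1]1` are C6-C1 and O4-C7, and no bond on the drawing is lost outright. C1-C7 drops to a single bond, and C6-N5 drops to a double bond. On the left, C6 carries the bromine and is triply bonded to N5, which bears the formal positive charge, while O4 bears the formal negative charge. The alkene has a methylene end at C1, and its C7 carries a methyl group and a chlorophenyl ring. On the right both formal charges are gone, and O4, N5, C6, C1 and C7 make up a ring of five atoms, with the bromine still on C6. The step drawn here, read from left to right, is a 1,3-dipolar cycloaddition of a nitrile oxide to an alkene.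

At the saddle point the reacting atoms form a ring of five atoms. This structure and the minima on both sides were optimised at B3LYP-D3(BJ)/def2-SVP, and every other level here is a single point on those geometries. How high is the barrier at the level of the geometry, what does each other level give for this saddle point, and how much energy separates the two sides? The setting, unless another is named: electronic energy, B3LYP-D3(BJ)/def2-SVP, the gas phase, with a barrier measured from the separated molecules. On that footing the step has a 3.4 kcal/mol barrier at B3LYP-D3(BJ)/def2-SVP in the gas phase, in electronic energy, above the separated molecules. The first single point on these structures yields an 8.4 kcal/mol barrier at B3LYP/6-31G(d)//B3LYP-D3(BJ)/def2-SVP in the gas phase, in electronic energy, above the separated molecules. The second yields a 7.6 kcal/mol barrier at M06-2X/6-31G(d)//B3LYP-D3(BJ)/def2-SVP in the gas phase, in electronic energy, above the separated molecules. The third yields a 10.4 kcal/mol barrier at ωB97X-D/def2-TZVP//B3LYP-D3(BJ)/def2-SVP in the gas phase, in electronic energy, above the separated molecules.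

Now the energy between the two sides of the drawing. The level of the geometry assigns the step a -51.0 kcal/mol reaction energy at B3LYP-D3(BJ)/def2-SVP in the gas phase, in electronic energy, between the separate, relaxed molecules of the two sides. The first single point yields a -49.9 kcal/mol reaction energy at B3LYP/6-31G(d)//B3LYP-D3(BJ)/def2-SVP in the gas phase, in electronic energy, between the separate, relaxed molecules of the two sides. The second yields a -62.9 kcal/mol reaction energy at M06-2X/6-31G(d)//B3LYP-D3(BJ)/def2-SVP in the gas phase, in electronic energy, between the separate, relaxed molecules of the two sides. The third yields a -53.6 kcal/mol reaction energy at ωB97X-D/def2-TZVP//B3LYP-D3(BJ)/def2-SVP in the gas phase, in electronic energy, between the separate, relaxed molecules of the two sides.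

How far does each barrier lie from the value at the level of the geometry? Taking the single points in the same sequence, in electronic energy in the gas phase, the change from B3LYP-D3(BJ)/def2-SVP to B3LYP/6-31G(d)//B3LYP-D3(BJ)/def2-SVP raises the barrier, counted from the separated molecules, by 5.0 kcal/mol. For the second, in electronic energy in the gas phase, the change from B3LYP-D3(BJ)/def2-SVP to M06-2X/6-31G(d)//B3LYP-D3(BJ)/def2-SVP raises the barrier, counted from the separated molecules, by 4.2 kcal/mol. For the third, in electronic energy in the gas phase, the change from B3LYP-D3(BJ)/def2-SVP to ωB97X-D/def2-TZVP//B3LYP-D3(BJ)/def2-SVP raises the barrier, counted from the separated molecules, by 7.0 kcal/mol.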